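`CC[C:4]#[N+:1][N-:2]C.C[C:7]#[CH:3]`

Which atoms make up the ring in which the bonds change? They are C4, N1, N2, C3 and C7, the ring of five reacting atoms at the saddle point of this reaction: `CC[C:4]#[N+:1][N-:2]C.C[C:7]#[CH:3]>>CC[c:4]1[n:1][n:2](C)[cH:3][c:7]1C`.

The step drawn here, read from left to right, is a 1,3-dipolar cycloaddition of a nitrile imine to an alkyne.

What is the molecule on the left of the plus sign? `CC[C:4]#[N+:1][N-:2]C` is an open chain of three reacting-side atoms, C4, N1 and N2. An ethyl group stands on C4, and C4 is triple-bonded to N1. N1 carries a formal positive charge. It is singly bonded to N2, which carries a formal negative charge and bears a methyl group. The two formal charges cancel, and the molecule is neutral as drawn.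

What is its partner? `[CH:3]#[C:7]C` is propyne. C7 bears a methyl group, C3 bears a hydrogen, and the two carbons are joined by a triple bond.

Which new bonds does the drawing call for? Two bonds form. C4-C7 joins the carbon with the ethyl group to the alkyne carbon with the methyl group. N2-C3 joins the nitrogen with the methyl group to the alkyne carbon with the hydrogen.

What becomes of the two triple bonds? C4-N1 and C7-C3 are triple as drawn on the left, and on the right each is a bond of the new ring. No atom is lost: every atom of both molecules stands in the product.

What is new in the product? `CC[c:4]1[n:1][n:2](C)[cH:3][c:7]1C` is a ring closed by C4-C7 and N2-C3. The formal charges are gone, and N1 bears no group: C4 keeps its ethyl group, N2 and C7 their methyl groups, and C3 its hydrogen.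

Both barriers count from the separated molecules, at B3LYP-D3(BJ)/def2-SVP in the gas phase, with geometries and harmonic frequencies of that level; in this class two molecules meet at the saddle point.

Vibrations keep half a quantum each even at absolute zero: the zero-point energy; its change on the way to the saddle point goes into the barrier.

The barrier goes from 6.2 kcal/mol in electronic energy to 7.2 kcal/mol with zero-point energy: by +1.0 kcal/mol.

108 reactions counted for the class: a median correction of +0.8 kcal/mol, four in five between +0.5 kcal/mol and +1.1 kcal/mol.

Among these reactions a correction of +0.8 kcal/mol brought the electronic barrier to the one with zero-point energy, within a margin of 0.3 kcal/mol, in at least four cases in five.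

6.2 kcal/mol plus 0.8 kcal/mol makes 7.0 kcal/mol; computed: 7.2 kcal/mol; the gap, 0.2 kcal/mol, lies inside the margin.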